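The question is what path the step `CC[N:2]=[N+:5]=[N-:1].CC(=O)OCC[C:4]#[CH:6]>>CC[n:2]1[n:5][n:1][c:4](CCOC(C)=O)[cH:6]1` takes from its two partners to the ring, and where on that path its transition state lies.

The ring of atoms in which the bonds change has five members: N2, N5 and N1 from `CC[N:2]=[N+:5]=[N-:1]`, and C4 and C6 from `[CH:6]#[C:4]CCOC(C)=O`. In the drawing of the first partner, these three nitrogens form a chain. N2 carries the ethyl group and a double bond to N5, N5 bears the formal positive charge, and N1 at the end of the chain bears the formal negative charge. In the second partner, C4 and C6 are joined by a triple bond. C6 carries a hydrogen, and C4 carries a chain of two methylene groups that ends at the oxygen of the acetate ester.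

Two new bonds close the ring: N2-C6 and N1-C4. N2 is then joined to the carbon with the hydrogen, and N1 to the carbon with the chain. The ethyl group stays on N2, and the ester chain stays on C4. Every atom of both partners stands in `CC[n:2]1[cH:6][c:4](CCOC(C)=O)[n:1][n:5]1`, whose ring runs N2, N5, N1, C4, C6 and back to N2.

The step drawn here, read from left to right, is a 1,3-dipolar cycloaddition of an azide to an alkyne.

Throughout, energies are given in electronic energy at B3LYP-D3(BJ)/def2-SVP in the gas phase and a barrier is counted from the complex of the two partners, unless something else is named. Further, by bond order is meant the Wiberg bond order in the IAO basis.

Where does the transition state lie? 29% of the stretch of the path in which the bonds change lies before the transition state. The bonds to look at there are N2-C6 and N1-C4: at 29% of the stretch of the path in which the bonds change, the electronic energy at B3LYP-D3(BJ)/def2-SVP in the gas phase is 20.9 kcal/mol above the complex of the two partners, with N2-C6 at 2.15 Å (bond order 0.30), N1-C4 at 2.21 Å (0.29). The climb to this transition state is computed as a barrier that comes to 20.9 kcal/mol in electronic energy above the complex of the two partners at B3LYP-D3(BJ)/def2-SVP in the gas phase. Beside it the calculation places a barrier that comes to 24.5 kcal/mol in electronic energy above the complex of the two partners at ωB97M-V/def2-TZVP//B3LYP-D3(BJ)/def2-SVP in the gas phase.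

How far have the bond changes come at the transition state? Judged by how far the bond changes have come at the transition state, 22% on average (under 40% early, over 60% late), the transition state is early; the per cent of the stretch says where it lies on the way, which is another measure.

Do N2-C6 and N1-C4 change together or one after the other? Along the path N2-C6 and N1-C4 change together. In the calculation, N2-C6 reaches half of its change at 53% of the stretch of the path in which the bonds change, and N1-C4 reaches half of its change at 55% of that stretch. The path runs in one stage.

The bonds to read next are again N2-C6 and N1-C4: at 100% of the stretch of the path in which the bonds change, the electronic energy at B3LYP-D3(BJ)/def2-SVP in the gas phase is 55.8 kcal/mol below the complex of the two partners, with N2-C6 at 1.42 Å (bond order 1.20), N1-C4 at 1.40 Å (1.27).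

From the point at 100% of that stretch the energy has 11.3 kcal/mol yet to fall to the minimum at the product end of the path. The calculation gives a reaction energy of -67.1 kcal/mol in electronic energy between the minima at the two ends of the path at B3LYP-D3(BJ)/def2-SVP in the gas phase.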